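I have this step in front of me: what happens to its bonds, how far is its barrier corrected, and what margin do I keep on a further step of its kind? Good question; take the drawing as it stands: `[H]/N=[CH:8]/[C:1](C)=[C:5](/N)[N:3](N)N>>C[C:1]#[C:5]N.[H]/N=[CH:8]/[N:3](N)N`. In this step a carbon-nitrogen bond forms, a carbon-carbon bond breaks, a carbon-nitrogen bond breaks and a carbon-carbon double bond becomes a triple bond; the steps of its class, steps that start from one molecule, taken from a public data set and computed anew, all share this pattern of bonds between the same elements. Membership goes by the changing bonds and by which of them share an atom, not by what else the molecule bears; the largest member has 10 non-hydrogen atoms. The one reactant, `[H]/N=[CH:8]/[C:1](C)=[C:5](/N)[N:3](N)N`, is an alkene with four groups on its double bond C1-C5. C1 bears a methyl group and C8. C8 is the carbon of an imine group: it carries one hydrogen and a double bond to a nitrogen that has a hydrogen of its own. C5, at the other end of the double bond, bears an amino group and N3. N3 has three single bonds: one to C5 and one each to two amino groups. C8, C1, C5 and N3 make a chain of four atoms, with C8 and N3 at its ends. In this step N3-C8 forms between those ends, C1-C8 breaks and N3-C5 breaks. At the saddle point the reacting atoms form a ring of four atoms. One molecule gives two. One of them is `C[C:1]#[C:5]N`: C1-C5 is now a triple bond, with the methyl group on C1 and the amino group on C5. The other is `[H]/N=[CH:8]/[N:3](N)N`: N3 bears C8 and the two amino groups, and C8 bears its hydrogen and the imine nitrogen. The two barriers are taken from the minimum at the reactant end of the path; one level serves throughout, B3LYP-D3(BJ)/def2-SVP, for geometries and harmonic frequencies too; free energies are for an ideal gas at 1 atm, 298.15 K; in this class one molecule passes through the saddle point. From electronic to Gibbs free energy a barrier adds three changes: zero-point energy, thermal enthalpy, and entropy times minus the temperature. This step has an electronic barrier of 89.6 kcal/mol; in free energy it stands at 85.5 kcal/mol: a correction of -4.1 kcal/mol. The entropy term alone comes to -0.9 kcal/mol: a single molecule keeps its translation and nearly all its rotation on the way to the saddle point. -2.6 kcal/mol is the median correction over 50 of the class's steps, and -4.0 kcal/mol to -1.3 kcal/mol holds four in five of them; the step told here lies under that range. An estimate for a further step of the class: its electronic barrier with 2.6 kcal/mol taken off, give or take 1.4 kcal/mol; at least four counted steps in five bear that out. Here: 87.0 kcal/mol with the median correction, 85.5 kcal/mol by the calculation: 1.5 kcal/mol apart, outside the margin.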